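`Oc1ccc(/[C:2]([CH:4]=[CH2:8])=[CH:10]/[CH:3]=[CH:9]\[CH3:7])cc1>>Oc1ccc([C:2](=[CH:4]/[CH3:8])/[CH:10]=[CH:3]\[CH:9]=[CH2:7])cc1`

`CC/[C:2]([CH:4]=[CH2:8])=[CH:10]/[CH:3]=[CH:9]\[CH3:7]>>CC[C:2](=[CH:4]/[CH3:8])/[CH:10]=[CH:3]\[CH:9]=[CH2:7]`

Read from left to right, both reactions drawn here are of one class: each is a [1,7]-sigmatropic hydrogen shift.

One group separates the 4-hydroxyphenyl member from the ethyl member: the substituent on C2, a 4-hydroxyphenyl group in the one and an ethyl group in the other. Every other atom of the two reactants is the same. Each reactant is an open-chain conjugated triene of seven carbons, running C8, C4, C2, C10, C3, C9, C7, with double bonds at C4-C8, C2-C10 and C3-C9, a methylene end at C8 and a methyl group at C7. In both reactions the H7-C8 bond forms and the H7-C7 bond breaks, so one hydrogen passes from one end of the chain to the other. In the same step C4-C8, C10-C2 and C9-C3 drop to single bonds, while C2-C4, C3-C10 and C7-C9 rise to double bonds. The changed group sits on neither atom that gains or loses a bond to H7: C4 stands between C2 and C8, and C10, C3 and C9 stand between C2 and C7. C2 itself lies in the chain of shifting double bonds, and its double bond passes from C10 to C4. Each product is again a triene of seven carbons, now with a methylene end at C7 and a methyl group at C8, the substituent still on C2.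

For either member a barrier is the height above the reactant at its lowest located minimum; the numbers compared are electronic energies in the gas phase; the energies at both levels rest on the geometries optimised at B3LYP-D3(BJ)/def2-SVP; two barriers that lie 1.0 kcal/mol or less apart count as too close to call.

The 4-hydroxyphenyl member's barrier stands at 21.8 kcal/mol and the ethyl member's at 22.9 kcal/mol at B3LYP-D3(BJ)/def2-SVP; between the two lies a gap of 1.1 kcal/mol, the 4-hydroxyphenyl member being the lower.

At ωB97M-V/def2-TZVP the barrier is 27.8 kcal/mol for the 4-hydroxyphenyl member and 28.8 kcal/mol for the ethyl member; the gap, 1.0 kcal/mol, is too close to call.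

The barriers move by +6.0 kcal/mol for the 4-hydroxyphenyl member and by +5.9 kcal/mol for the ethyl member between B3LYP-D3(BJ)/def2-SVP and ωB97M-V/def2-TZVP; with its sign, as the ethyl member's barrier less the 4-hydroxyphenyl member's, the gap reads +1.1 kcal/mol and then +1.0 kcal/mol: a move of 0.1 kcal/mol.

Taking the counted pairs of the class together, 164 pairs of 66 reactions, by size, the median move is 6.2 kcal/mol for a barrier and 0.5 kcal/mol for a gap, and eight gaps of ten move by 0.8 kcal/mol or less; the order that is called at B3LYP-D3(BJ)/def2-SVP, in 102 pairs, stands at ωB97M-V/def2-TZVP in 79, is turned round in none and is too close to call in 23; this pair is among those counted.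

With a further pair of the class in view, the gap at ωB97M-V/def2-TZVP is usually found within 0.8 kcal/mol of the gap at B3LYP-D3(BJ)/def2-SVP; a single barrier is another matter: its median move, 6.2 kcal/mol, is at least twice the gap's, 0.5 kcal/mol; how true either level is lies outside these numbers.

For this pair the gap's move is 0.1 kcal/mol: within the 0.8 kcal/mol that covers eight cases of ten; the pair's order, called at B3LYP-D3(BJ)/def2-SVP, comes too close to call at ωB97M-V/def2-TZVP.

How often such an estimate holds was counted on some computed cases of the class; for further cases it may hold less often.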